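`C/[N+:8]([CH2-:1])=[CH:6]/C.CC(C)[C:3]#[C:7]C`

One group is swapped between these two reactions: the substituent on C3 of the alkyne is isopropyl in one member and 2-furyl in the other. Here is the isopropyl member, with its labels: `C/[N+:8]([CH2-:1])=[CH:6]/C.CC(C)[C:3]#[C:7]C>>CC(C)[C:3]1=[C:7](C)[CH2:1][N:8](C)[C@@H:6]1C`. And here is the 2-furyl member: `C/[N+:8]([CH2-:1])=[CH:6]/C.C[C:7]#[C:3]c1ccco1>>C[N:8]1[CH2:1][C:7](C)=[C:3](c2ccco2)[C@H:6]1C`. The other partner, `[CH2-]/[N+](C)=C\C`, is the same in both.

What do you read off the drawings? N8 carries a methylene end, C1, and is joined by a double bond to C6, which bears a methyl group. The alkyne offers C3 and C7, and C7 bears a methyl group in both members. Two bonds form, C6-C3 and C1-C7, and with N8 they close a five-membered ring. C6-N8 drops to a single bond, and C3-C7 ends up as a double bond. So the swapped group sits directly on an atom that gains a bond.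

That leaves you with three questions. What happens to the barrier? Does the bond at C3 respond differently from the bond at C7? And how evenly do the two new bonds form?

Begin with the energy. What follows is electronic energy at ωB97M-V/def2-TZVP on geometries from B3LYP-D3(BJ)/def2-SVP in the gas phase, with each barrier counted from the separated molecules, wherever nothing else is named. From the 2-furyl member to the isopropyl member the barrier in electronic energy above the separated molecules at ωB97M-V/def2-TZVP//B3LYP-D3(BJ)/def2-SVP in the gas phase goes up by 3.0 kcal/mol, from 1.4 kcal/mol to 4.4 kcal/mol.

Now go to the two transition states. The bond orders are of Wiberg's kind, in the IAO basis, at B3LYP-D3(BJ)/def2-SVP. Where do they stand on the path? The transition state is early in both members.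

Take C6-C3, the bond at the atom carrying the swapped group, and then C1-C7. How far has each come? The two members are about the same in the mean share of their change in bond order that the two forming bonds have made, the share of its change in bond order that C6-C3 has made and the share of its change in bond order that C1-C7 has made, all at the transition state. Inside the isopropyl member, C1-C7 and C6-C3 are about equally far along at the transition state of the isopropyl member.

And how evenly do the bonds change in each member? The synchronicity at the transition state of the isopropyl member, 0.98, is larger than that at the transition state of the 2-furyl member, 0.82.

Where does the step end? Each member arrives at its five-membered ring, with the swapped group still on C3. The reaction energy in electronic energy between the separate, relaxed molecules of the two sides at ωB97M-V/def2-TZVP//B3LYP-D3(BJ)/def2-SVP in the gas phase for the isopropyl member, -80.8 kcal/mol, is higher than that for the 2-furyl member, -85.1 kcal/mol.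

Finally, look at the two barriers once more, on the geometries' own method: the barrier in electronic energy above the separated molecules at B3LYP-D3(BJ)/def2-SVP in the gas phase for the 2-furyl member, -1.7 kcal/mol, is lower than that for the isopropyl member, 1.6 kcal/mol.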